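In `C[C:9]12O[CH:4]1[C:8](C)(CO)[O:2]2>>C[C:9](O/[CH:4]=[C:8](/C)CO)=[O:2]`, C9 carries a methyl group, C8 carries a methyl group and a hydroxymethyl group, and C4 carries one hydrogen. What changes in this step is this: a carbon-carbon bond breaks, a carbon-oxygen bond breaks, a carbon-carbon single bond becomes a double bond and a carbon-oxygen single bond becomes a double bond; the class of this step holds steps that start from one molecule, taken from two public data sets and computed anew, that share one pattern of such changes with it. Of a structure only the changing bonds, and which of them have an atom in common, decide on membership; 9 non-hydrogen atoms is the largest member's size.

How are these atoms joined in the reactant? `C[C:8]1(CO)[O:2][C:9]2(C)O[CH:4]12` is a bicycle of two rings that share the bond C9-C4. The three-membered ring holds C9, C4 and an oxygen that carries no label; the four-membered ring holds C9, C4, C8 and O2. C9 is thereby bonded to two oxygens, and C4 to one.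

Which bonds change between the labelled atoms? C9-C4 breaks, and C8-O2 breaks in the same step. C8-C4 rises to a double bond, and C9-O2 rises to a double bond. At the saddle point, C9, C4, C8 and O2 form a ring of four atoms.

What is new in the product? `C[C:9](=[O:2])O/[CH:4]=[C:8](/C)CO` holds no ring. O2 is now a carbonyl oxygen on C9, and C9 is the carbon of an ester, whose other oxygen is the one from the three-membered ring. That oxygen stands on C4, now an alkene carbon with its hydrogen, and C8 is the alkene carbon that bears the two carbon groups.

The geometries come from B3LYP-D3(BJ)/def2-SVP; the barriers, electronic energies in the gas phase, count from the minimum at the reactant end of the path. From M06-2X/def2-TZVP to ωB97M-V/def2-TZVP this step's barrier goes from 42.2 kcal/mol to 40.1 kcal/mol: by -2.1 kcal/mol. Among the 99 steps of its class computed alike the median move is -0.9 kcal/mol; between -1.5 kcal/mol and +0.7 kcal/mol lie eight of ten: this step lies under the lower end of that span. The class's median move, -0.9 kcal/mol, is smaller than the allowance, so it is the allowance that counts; what carries over to a next step computed alike is the barrier at M06-2X/def2-TZVP plus the class's median, with an allowance of 1.6 kcal/mol, as an estimate of the barrier at ωB97M-V/def2-TZVP: of the steps counted, eight of ten or more bear that out. With nothing added this step's barriers at M06-2X/def2-TZVP and at ωB97M-V/def2-TZVP lie 2.1 kcal/mol apart; adding the median gives 41.3 kcal/mol and leaves 1.2 kcal/mol: within the allowance; the allowance is the greater distance from the median to an end of the span, so a step past the end nearer the median may still lie within it. The 99 steps counted include this step.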